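I begin with what the forecaster could see: the structures, the bonds that change, the level and the medium. It could see no number of the calculation. I keep to that limit until its reasoning is told.

Here is the step: `CCOc1cc[n:6]cc1.C[CH:9](C)[Br:2]>>CCOc1cc[n+:6]([CH:9](C)C)cc1.[Br-:2]`. The step drawn here, read from left to right, is a Menshutkin-type alkylation of an azine at nitrogen by an alkyl halide. Partner A is `CCOc1cc[n:6]cc1`, which bears N6, and partner B is `C[CH:9](C)[Br:2]`, which bears Br2 and C9.

I read the drawing first. Partner A has a six-membered ring with one nitrogen. An ethoxy group stands on the ring carbon across from N6. In partner B, C9 bears two methyl groups, one hydrogen and Br2. N6-C9 forms. C9-Br2 breaks. Two neutral molecules go in. A cation and a bromide anion come out.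

Now the forecaster's reasoning. It reasoned that the ethoxy group would push electron density through the ring onto N6. That should make N6 a better nucleophile and should lower the barrier. It reasoned that the two methyl groups on C9 would make the approach from the side opposite Br2 harder and would raise the barrier. Bromide was expected to be a good leaving group, with a long bond that should stretch easily. The forecaster judged that these influences would pull in opposite directions, and it guessed a barrier from that balance. The forecaster expected the carbon-bromine bond to be stretched at the transition state. It expected the forming nitrogen-carbon bond to be still long there. It assumed that bond making and bond breaking would be comparably advanced. It concluded that the transition state would sit centrally between reactant and product.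

Now I turn to the calculation. The level is ωB97M-V/def2-TZVP//B3LYP-D3(BJ)/ma-def2-SVP (with p functions on hydrogen) in a conductor-like polarizable continuum model of acetonitrile and the energies are given in electronic energy, unless something else is named; a barrier is counted from the separated molecules; the geometries were optimised in that medium too.

I look at the two possible pairings of frontier orbitals. Which pair lies closer? The gap from the HOMO of partner A to the LUMO of partner B at B3LYP-D3(BJ)/ma-def2-SVP (with p functions on hydrogen), 6.4 eV, is smaller than the gap from the HOMO of partner B to the LUMO of partner A at B3LYP-D3(BJ)/ma-def2-SVP (with p functions on hydrogen), 6.9 eV.

Next I want the cost of bending the two partners into the saddle geometry, and what their contact gives back. The 1.0 kcal/mol of electronic energy to distort partner A, the 18.1 kcal/mol of electronic energy to distort partner B and the electronic interaction energy of -7.1 kcal/mol between them add up to the barrier of 12.0 kcal/mol in electronic energy above the separated molecules at B3LYP-D3(BJ)/ma-def2-SVP (with p functions on hydrogen) in a conductor-like polarizable continuum model of acetonitrile.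

One barrier remains. Next comes a barrier in electronic energy above the separated molecules at ωB97M-V/def2-TZVP//B3LYP-D3(BJ)/ma-def2-SVP (with p functions on hydrogen) in a conductor-like polarizable continuum model of acetonitrile that comes to 17.9 kcal/mol. The blind forecast of 24.0 kcal/mol for the barrier in electronic energy above the separated molecules at ωB97M-V/def2-TZVP//B3LYP-D3(BJ)/ma-def2-SVP (with p functions on hydrogen) in a conductor-like polarizable continuum model of acetonitrile lies 6.1 kcal/mol over the calculated value.

I move on to the geometry. What shape does the path have? The path runs in one stage.

I start with the bond that breaks. The optimised structures have a C9-Br2 distance of 2.03 Å at the reactant end of the path and a C9-Br2 distance of 2.62 Å at the transition state. The forecast of 2.45 Å for C9-Br2 is 0.17 Å shorter than the calculated value.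

I commit to the same procedure for the new bond, reading from the far end of the path. The structures carry an N6-C9 distance of 1.50 Å at the product end of the path and an N6-C9 distance of 2.39 Å at the transition state. The forecast of 2.15 Å for N6-C9 is 0.24 Å shorter than the calculated value.

That closes the lengths. Now I want the electrons. By bond order is meant the Wiberg bond order in the IAO basis, by charge the IAO charge, at B3LYP-D3(BJ)/ma-def2-SVP (with p functions on hydrogen).

I set each atom's two charges side by side. For the nitrogen I read N6 with a charge of -0.34 e at the reactant end of the path and N6 with a charge of -0.26 e at the transition state. The carbon has C9 with a charge of -0.07 e at the reactant end of the path and C9 with a charge of 0.13 e at the transition state. The bromine comes with Br2 with a charge of -0.20 e at the reactant end of the path and Br2 with a charge of -0.69 e at the transition state.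

How far has each bond come? The saddle point shows a bond order of 0.20 for N6-C9 and a bond order of 0.40 for C9-Br2. N6-C9 has made 21% of its change in bond order. C9-Br2 has made 56% of its change in bond order. Bond breaking thus runs ahead of bond making, whereas the forecaster had assumed that they would be comparably advanced. The two forming and breaking bonds have made 38% of their change in bond order on average.

Where, then, does the saddle point sit on the path? The blind forecast that the transition state would be central does not hold: the saddle point is early.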